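On the reactant side stand two molecules: a furan with a bromine on one of the carbons next to the ring oxygen, and an aldehyde whose carbonyl carbon hangs on a cyclopropyl ring.

`Br[c:2]1o[cH:7][cH:1][cH:4]1.C1CC1[CH:6]=[O:3]>>Br[C@:2]12O[C@H:7]([CH:1]=[CH:4]1)[O:3][C@H:6]2C1CC1`

The carbonyl group adds across the two furan carbons that flank the ring oxygen, giving an oxygen-bridged bicycle with the bromine at one bridgehead. Two bonds form, C2-C6 and C7-O3. At the reactant end of the path the two partners lie side by side in one complex.

In e, and in the order reactant end of the path, transition state, product end, the labelled atoms bear these IAO charges, at B3LYP-D3(BJ)/def2-SVP: C2 0.07, 0.08, 0.14; C4 -0.21, -0.14, -0.15; C1 -0.20, -0.17, -0.16; C7 0.01, 0.19, 0.26; C6 0.27, 0.14, 0.08; O3 -0.40, -0.47, -0.41.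

C6 is the aldehyde carbon, placed between the cyclopropyl ring and the carbonyl oxygen, and the largest shift toward negative charge among the labelled atoms on the way to the transition state is C6's: 0.13 e. C7 is the furan carbon next to the ring oxygen that carries a hydrogen, on the side of the ring away from the bromine, and the largest shift toward positive charge among the labelled atoms on the way to the transition state is C7's: 0.18 e. By the transition state the larger part of the shift in charge on the labelled atoms has taken place.

Bond by bond, the Wiberg order (IAO basis, at B3LYP-D3(BJ)/def2-SVP) at the reactant end of the path, the transition state, the product end: C2-C6 0.00, 0.53, 0.92; C7-O3 0.01, 0.41, 0.92; C4-C1 1.24, 1.62, 1.90; C2-C4 1.60, 1.19, 0.99; C1-C7 1.65, 1.21, 0.97; C6-O3 1.87, 1.34, 0.94.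

Over the bonds that form or break (C2-C6 and C7-O3), and not over those that only change their order, the synchronicity at the transition state comes to 0.86; at 1 all of them would have gone through the same share of their change in bond order.

Reactant end of the path, transition state, product end: in that order, the sum of the Wiberg orders of the changing bonds that end at one atom: C6 (C2-C6 and C6-O3): 1.87, 1.87, 1.86, all three within 0.10 of each other; C7 (C7-O3 and C1-C7): 1.66, 1.62, 1.89, the transition state's neither the lowest nor the highest of the three by as much as 0.10.

The reacting atoms form a ring of six atoms at the exo transition state, and for the cyclopropyl aldehyde and the bromofuran the calculation gives a barrier of 28.0 kcal/mol in electronic energy above the separated molecules at ωB97M-V/def2-TZVP//B3LYP-D3(BJ)/def2-SVP in the gas phase.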